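Let us put the step on the board: `C/[C:9](C1OCCO1)=[S+:4]\[O-:7].O=C[CH:2]=[CH2:1]>>C[C@@:9]1(C2OCCO2)[S:4][O:7][CH2:1][C@H:2]1C=O`. C9 carries a methyl group and a dioxolane ring, attached through the ring carbon between its two oxygens. C9 is also doubly bonded to the positively charged S4, which holds the negatively charged O7. In the other partner, C2 bears the formyl group and C1 is the methylene end of the double bond. Two bonds form, C9-C2 and O7-C1, and in the product they close a ring of five atoms: C9, S4, O7, C1 and C2. C9-S4 drops to a single bond, and C2-C1 drops to a single bond. As drawn, from left to right, this step is a 1,3-dipolar cycloaddition of a sulfine (a thiocarbonyl oxide) to an alkene.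

We are looking at the exo saddle point, where the formyl group is s-trans to the C2-C1 double bond and the reacting atoms form a ring of five atoms. It and the minima on both sides are optimised at B3LYP-D3(BJ)/def2-SVP, and every other level here is a single point on those geometries. How high is the barrier at the geometry's own level? What does each other level give for it, and for the energy of the whole step?

What follows is electronic energy at B3LYP-D3(BJ)/def2-SVP in the gas phase wherever nothing else is named, with each barrier counted from the separated molecules. For the geometry's own level, the calculation has a barrier in electronic energy above the separated molecules at B3LYP-D3(BJ)/def2-SVP in the gas phase that comes to 8.8 kcal/mol. With only the basis set changed, we have a barrier in electronic energy above the separated molecules at B3LYP-D3(BJ)/def2-TZVP//B3LYP-D3(BJ)/def2-SVP in the gas phase that comes to 18.5 kcal/mol. A second functional with its own basis set gives a barrier in electronic energy above the separated molecules at M06-2X/6-31G(d)//B3LYP-D3(BJ)/def2-SVP in the gas phase that comes to 11.2 kcal/mol. Now we take a third functional, first with the geometry's basis set, and write down a barrier in electronic energy above the separated molecules at ωB97X-D/def2-SVP//B3LYP-D3(BJ)/def2-SVP in the gas phase that comes to 14.0 kcal/mol. That functional with another basis set gives a barrier in electronic energy above the separated molecules at ωB97X-D/6-311+G(d,p)//B3LYP-D3(BJ)/def2-SVP in the gas phase that comes to 17.5 kcal/mol.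

Now the cyclic product against the two starting molecules. The geometry's own level has a reaction energy in electronic energy between the separate, relaxed molecules of the two sides at B3LYP-D3(BJ)/def2-SVP in the gas phase that comes to -39.2 kcal/mol. The change of basis set alone gives a reaction energy in electronic energy between the separate, relaxed molecules of the two sides at B3LYP-D3(BJ)/def2-TZVP//B3LYP-D3(BJ)/def2-SVP in the gas phase that comes to -20.8 kcal/mol. With the second functional we write a reaction energy in electronic energy between the separate, relaxed molecules of the two sides at M06-2X/6-31G(d)//B3LYP-D3(BJ)/def2-SVP in the gas phase that comes to -47.5 kcal/mol. The third functional, on the geometry's basis set, gives a reaction energy in electronic energy between the separate, relaxed molecules of the two sides at ωB97X-D/def2-SVP//B3LYP-D3(BJ)/def2-SVP in the gas phase that comes to -45.4 kcal/mol. On its other basis set, the calculation has a reaction energy in electronic energy between the separate, relaxed molecules of the two sides at ωB97X-D/6-311+G(d,p)//B3LYP-D3(BJ)/def2-SVP in the gas phase that comes to -37.6 kcal/mol.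

Back to the barriers, each set beside the geometry's own level, in the order we took them. For the change of basis set alone, set against B3LYP-D3(BJ)/def2-SVP, B3LYP-D3(BJ)/def2-TZVP//B3LYP-D3(BJ)/def2-SVP raises the barrier, counted from the separated molecules, by 9.7 kcal/mol, both in electronic energy in the gas phase. For the second functional, set against B3LYP-D3(BJ)/def2-SVP, M06-2X/6-31G(d)//B3LYP-D3(BJ)/def2-SVP raises the barrier, counted from the separated molecules, by 2.4 kcal/mol, both in electronic energy in the gas phase. For the third functional on the geometry's basis set, set against B3LYP-D3(BJ)/def2-SVP, ωB97X-D/def2-SVP//B3LYP-D3(BJ)/def2-SVP raises the barrier, counted from the separated molecules, by 5.1 kcal/mol, both in electronic energy in the gas phase. And on its other basis set, set against B3LYP-D3(BJ)/def2-SVP, ωB97X-D/6-311+G(d,p)//B3LYP-D3(BJ)/def2-SVP raises the barrier, counted from the separated molecules, by 8.7 kcal/mol, both in electronic energy in the gas phase. Outside that comparison, ωB97M-V/def2-TZVP, which benchmarks usually find more accurate, gives this step a barrier of 20.6 kcal/mol and a reaction energy of -31.6 kcal/mol on the same geometries.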